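On the left of `CC(C)(C)[C:7](=[O:6])[N-:8][N+:4]#[C:1]c1cccc(F)c1>>CC(C)(C)[c:7]1[o:6][c:1](-c2cccc(F)c2)[n:4][n:8]1`, a tert-butyl group sits on the carbonyl carbon C7, and C1 carries a phenyl ring with fluorine in the meta position. Those are the two groups next to the reacting atoms. Between them runs a short chain: C7 is bonded to N8, N8 to N4, and N4 to C1. The drawing puts a negative charge on N8 and a positive charge on N4, and O6 is the carbonyl oxygen on C7.

The step drawn here, read from left to right, is a ring closure of an N-acyl nitrile imine to a 1,3,4-oxadiazole.

One new bond is drawn, C1-O6, and no bond is drawn as breaking. The product is a five-membered ring with two carbons, two nitrogens and one oxygen, and its drawing has no formal charges. C7-O6 drops to a single bond and N8-C7 rises to a double bond. C1-N4 is drawn triple on the left and double on the right.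

That leaves plenty to ask. How close are O6 and C1 at the saddle point? How far have the other bonds moved by then? What happens to the charges on the two ends of the new bond? How high is the climb, and where does the step end?

The path has a single stage. At the saddle point the two ends stand apart, with a C1-O6 distance of 2.30 Å at the transition state, against a C1-O6 distance of 1.36 Å at the product end of the path.

Now the bonds themselves: the charges are IAO charges and the bond orders are of Wiberg's kind, in the IAO basis, at B3LYP-D3(BJ)/def2-SVP. C1-O6 has covered 16% of the way to its product bond order at the transition state. Of the bonds around the chain, the calculation has C7-O6 with a bond order of 1.64, N8-C7 with a bond order of 1.21 and C1-N4 with a bond order of 2.20. This is an early transition state.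

Next, the two ends of the new bond. The aryl-bearing carbon has a charge of 0.09 e on C1 at the reactant end of the path and then a charge of 0.18 e on C1 at the transition state. The carbonyl oxygen has a charge of -0.47 e on O6 at the reactant end of the path and then a charge of -0.46 e on O6 at the transition state.

On to the energy, which is what decides my interest in a step like this: here the level is ωB97M-V/def2-TZVP//B3LYP-D3(BJ)/def2-SVP in the gas phase, energies are told in electronic energy with zero-point energy and a barrier is measured from the minimum at the reactant end of the path, save where something else is named. Across several functionals, the barrier in electronic energy with zero-point energy above the minimum at the reactant end of the path in the gas phase, always with the saddle point and the minima on both sides as optimised at B3LYP-D3(BJ)/def2-SVP, comes to 6.0 kcal/mol at B3LYP-D3(BJ)/def2-SVP, 3.9 kcal/mol at B3LYP-D3(BJ)/6-31G(d), 7.3 kcal/mol at M06-2X/6-311+G(d,p), 6.5 kcal/mol at ωB97X-D/def2-SVP and 4.6 kcal/mol at ωB97M-V/def2-TZVP.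

What about a solvent around the molecule? In the polar medium, the barrier, counted from the reactant at its lowest located minimum, rises by 1.6 kcal/mol on the way from the gas phase into the SMD (solvation model based on density) continuum model of acetonitrile, at B3LYP-D3(BJ)/def2-SVP, in electronic energy. For the other medium, the barrier, counted from the reactant at its lowest located minimum, rises by 1.4 kcal/mol on the way from the gas phase into the SMD (solvation model based on density) continuum model of toluene, at B3LYP-D3(BJ)/def2-SVP, in electronic energy.

Last comes the end of the step, and the calculation places it at a -41.3 kcal/mol reaction energy at ωB97M-V/def2-TZVP//B3LYP-D3(BJ)/def2-SVP in the gas phase, in electronic energy with zero-point energy, between the minima at the two ends of the path.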